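How far does the barrier of this step move between two kinds of calculation, and what should I allow for on a next step of the same class?

Let's start with the groups at the reacting atoms, in the reaction as drawn: `C[C@H:5]1C[N:4]1[CH2:8]C#N>>C[C:5]1=[N+:4]([CH-:8]C#N)C1.[H][H]`.

In this step, as in every member of its class, a hydrogen-hydrogen bond forms, two carbon-hydrogen bonds break and a carbon-nitrogen single bond becomes a double bond; the members are steps that start from one molecule, all from two public data sets and recomputed here.

Of a structure only the changing bonds, and which of them have an atom in common, decide on membership; 7 non-hydrogen atoms is the largest member's size.

The reactant is built on a three-membered ring of one nitrogen and two carbons. In that ring, C5 and N4 are each joined to a methylene carbon and to one another. C5 is a stereocentre as drawn, and it carries a methyl group and the hydrogen H5. N4 carries no hydrogen; its substituent outside the ring is C8. C8 carries a cyano group, the hydrogen H8 and one further hydrogen. The reactant has no formal charges. The two departing hydrogens stand on different carbons, and both of those carbons are bonded to N4. The C5-H5 bond breaks, and in the same step the C8-H8 bond breaks. H5 and H8 are joined by the new H5-H8 bond and depart as a molecule of hydrogen. C5-N4 rises to a double bond, which lies inside the ring of the product. There, C5 bears the methyl group and no hydrogen, N4 bears a formal positive charge, and C8 bears a formal negative charge, with the cyano group and one hydrogen on it.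

Gas phase, electronic energies, barriers from the minimum at the reactant end of the path; the geometries come from B3LYP-D3(BJ)/def2-SVP.

From B3LYP/def2-SVP to B3LYP-D3(BJ)/def2-SVP this step's barrier goes from 76.7 kcal/mol to 74.9 kcal/mol: by -1.8 kcal/mol.

Over 49 steps of the class, computed alike, that change has a median of -1.6 kcal/mol; its middle eight tenths run from -2.1 kcal/mol to -1.2 kcal/mol: this step lies inside that span.

For a next step of this class computed alike, add the class's median to its barrier at B3LYP/def2-SVP and allow 0.5 kcal/mol either way for the barrier at B3LYP-D3(BJ)/def2-SVP: the sum lay that near in eight of ten or more of the steps counted.

This step's own barriers, 76.7 kcal/mol at B3LYP/def2-SVP and 74.9 kcal/mol at B3LYP-D3(BJ)/def2-SVP, differ by 1.8 kcal/mol; adding the median gives 75.1 kcal/mol and leaves 0.2 kcal/mol: within the allowance.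

This step belongs to the 49 steps counted. This step's barrier is better taken from ωB97M-V/def2-TZVP, which on the same geometries gives 85.8 kcal/mol.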